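Question: which bonds change, and between which atoms, in the step `Clc1ccc([C@@H:2]2[CH:4]=[CH:1][O:5]2)cc1>>Clc1ccc(/[CH:2]=[CH:4]/[CH:1]=[O:5])cc1`?

As drawn, from left to right, this step is a four-electron ring opening of a 2H-oxete.

C2 carries a para-chlorophenyl group and one hydrogen, and it is a stereocentre as drawn; its ring neighbours are O5 and C4. C4 and C1 carry one hydrogen each and no other substituent, and a double bond joins them. O5 is bonded to C1 and C2 and carries no hydrogen. C1, C4, C2 and O5 make up the four-membered ring of the reactant.

The product is an open-chain unsaturated aldehyde, with C1 as its aldehyde carbon. O5-C2 breaks, and the ring opens. O5-C1 rises to a double bond, the carbonyl group of the aldehyde. C4-C2 rises to a double bond, drawn trans, with the para-chlorophenyl group on C2 and the aldehyde group on C4. C1-C4 drops to a single bond. The product has no stereocentre at C2.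

All barriers rest on electronic energies from B3LYP-D3(BJ)/def2-SVP; as its zero a barrier has the reactant at its lowest located minimum; a solvent model enters by single points alone, on the geometries optimised in the gas phase. From the gas phase to a conductor-like polarizable continuum model of acetonitrile this step's barrier goes from 16.3 kcal/mol to 14.8 kcal/mol, a shift of -1.5 kcal/mol with the change of medium. Among the steps counted for the class, 318 in all, the median shift of the barrier is -1.7 kcal/mol; eight of ten lie between -2.4 kcal/mol and -0.8 kcal/mol; this step is one of the counted; it lies within that span. Where a further step of this class comes in, the barrier in the gas phase less 1.7 kcal/mol serves as the estimate of the one in the conductor-like model of acetonitrile; the margin that goes with the estimate is 0.9 kcal/mol (so far does the span reach from its median); no error of a continuum model is in that margin, only the spread of the shift; the margin of this class is larger than half of its median shift (0.9 kcal/mol against 1.7 kcal/mol): in eight of ten counted steps the barrier shifts the same way, by -2.4 kcal/mol at one end and -0.8 kcal/mol at the other. On the present step 16.3 kcal/mol less 1.7 kcal/mol comes out at 14.6 kcal/mol, and the calculation in the conductor-like model of acetonitrile has 14.8 kcal/mol, a distance of 0.2 kcal/mol, inside the margin; had nothing been taken off, 1.5 kcal/mol would lie between the two.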